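The bonds to be made and broken are read off `N[C:2](=[O:4])/[C:7](N)=[C:1](\N)O>>N[C:2]1=[C:7](N)[C@:1](N)(O)[O:4]1`. This step is classed by the bonds that change in it: a carbon-oxygen bond forms, a carbon-carbon single bond becomes a double bond, a carbon-carbon double bond becomes a single bond and a carbon-oxygen double bond becomes a single bond; the other members are steps that start from one molecule, taken from a public data set and computed anew, that share this pattern. For the class it counts which bonds change and which of them share an atom, nothing else in the molecule; no member has more than 9 non-hydrogen atoms. The reactant is an open chain of three carbons. C2 is the carbon of an amide group: it holds O4 by a double bond, bears an amino group and is joined to C7 by a single bond. C7 also bears an amino group and holds C1 by a double bond. C1, at the other end of the carbon chain, carries an amino group and a hydroxyl group. O4 and C1 are the two ends of the four-atom chain O4, C2, C7, C1, and the new bond C1-O4 forms between these ends. C1-C7 drops to a single bond, C2-C7 rises to a double bond and C2-O4 drops to a single bond. At the saddle point the reacting atoms form a ring of four atoms. The product is a ring of four atoms, three carbons and one oxygen, with a carbon-carbon double bond inside it. C1 now has four single bonds, to its amino group, its hydroxyl group, O4 and C7, and is drawn as a stereocentre. C2 bears its amino group and O4 as ring oxygen. Gas phase, electronic energies, barriers from the minimum at the reactant end of the path; the geometries come from B3LYP-D3(BJ)/def2-SVP. -3.7 kcal/mol: by so much this step's barrier moves from B3LYP-D3(BJ)/def2-SVP, 51.8 kcal/mol, to ωB97M-V/def2-TZVP, 48.1 kcal/mol. Among the 123 steps of its class computed alike the median move is -2.1 kcal/mol; between -4.3 kcal/mol and -0.6 kcal/mol lie eight of ten: this step lies inside that span. The class moves by -2.1 kcal/mol in the median, by less than its allowance; on a single step the median may help or not; what carries over to a next step computed alike is the barrier at B3LYP-D3(BJ)/def2-SVP plus the class's median, with an allowance of 2.2 kcal/mol, as an estimate of the barrier at ωB97M-V/def2-TZVP: of the steps counted, eight of ten or more bear that out. This step's own barriers, 51.8 kcal/mol at B3LYP-D3(BJ)/def2-SVP and 48.1 kcal/mol at ωB97M-V/def2-TZVP, differ by 3.7 kcal/mol; the class's median added gives a sum of 49.7 kcal/mol, 1.6 kcal/mol away: within the allowance. This step is itself among the 123 steps counted.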